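`C/[CH:2]=[CH:4]\OC(F)(F)F.Clc1ccc([C:8](=[O:6])[O:3][OH:5])cc1>>C[C@H:2]1[C@@H:4](OC(F)(F)F)[O:5]1.Clc1ccc([C:8]([OH:6])=[O:3])cc1`

`C/[CH:2]=[CH:4]\OC(F)(F)F.N#Cc1ccc([C:8](=[O:6])[O:3][OH:5])cc1>>C[C@@H:2]1[C@H:4](OC(F)(F)F)[O:5]1.N#Cc1ccc([C:8]([OH:6])=[O:3])cc1`

Each of the two reactions drawn here, read from left to right, is an epoxidation of an alkene by a peracid (the Prilezhaev reaction).

The alkene is the same in the 4-chlorophenyl member and the 4-cyanophenyl member: C2 and C4 are joined by the double bond, C2 carries a methyl group, and C4 carries a trifluoromethoxy group. The reacting part of the peracid is also shared. C8 carries the carbonyl oxygen O6 and the oxygen O3, O3 is bonded to O5, and O5 bears H5. In both members, O5 passes from the peracid to the alkene. C2-O5 forms, C4-O5 forms, and O5-O3 breaks; O5-H5 breaks, and H5-O6 forms. C2-C4 drops to a single bond, O3-C8 rises to a double bond, and C8-O6 drops to a single bond. The group on C8 is the one change: the 4-chlorophenyl member has a 4-chlorophenyl ring there, and the 4-cyanophenyl member has a 4-cyanophenyl ring. C8 is in neither a bond that forms nor a bond that breaks, but it is bonded directly to O3 and O6, which are reacting atoms. The chlorine atom or the cyano group stands further off, para to the ring carbon that bears C8. Each reaction gives an epoxide and a carboxylic acid. The epoxide is a three-membered ring of two carbons and one oxygen. The acid keeps the ring on C8; in it, O3 is the carbonyl oxygen and O6 bears the former H5.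

No structure is optimised anew in the solvent model: the geometries are the gas-phase ones; a barrier means, for both members, the height above the separated molecules; all barriers here are electronic energies from one level, B3LYP-D3(BJ)/def2-SVP; which barrier is the lower is said only for gaps over 1.0 kcal/mol.

The 4-chlorophenyl member's barrier stands at 11.8 kcal/mol and the 4-cyanophenyl member's at 10.2 kcal/mol in the gas phase; the 4-cyanophenyl member's is the lower by 1.6 kcal/mol.

In a conductor-like polarizable continuum model of toluene the calculation gives 10.6 kcal/mol for the 4-chlorophenyl member and 9.4 kcal/mol for the 4-cyanophenyl member: the two lie 1.2 kcal/mol apart, and the 4-cyanophenyl member has the lower barrier.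

With the change of medium the 4-chlorophenyl member's barrier moves by -1.2 kcal/mol and the 4-cyanophenyl member's by -0.8 kcal/mol; the gap between the two, counted as the 4-cyanophenyl member's barrier less the 4-chlorophenyl member's, changes from -1.6 kcal/mol to -1.2 kcal/mol, by 0.4 kcal/mol.

Among 549 counted pairs that 402 reactions of the class form, a gap moves by 0.3 kcal/mol in the median where a barrier moves by 0.8 kcal/mol (sizes alone), and by 0.7 kcal/mol or less in eight pairs of ten; counted over the 388 pairs whose gap is called in the gas phase: the same order in the conductor-like model of toluene in 357, the other order in none, too close to call in 31; the count takes in this pair too.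

Where a further pair of the class comes in, the gap in the conductor-like model of toluene is usually found within 0.7 kcal/mol of the gap in the gas phase; a single barrier is another matter: its median move, 0.8 kcal/mol, is at least twice the gap's, 0.3 kcal/mol; these numbers leave aside how near the continuum model comes to the truth.

For this pair the gap's move is 0.4 kcal/mol: within the 0.7 kcal/mol that covers eight cases of ten; the order of the two holds, with the 4-cyanophenyl member the lower in the gas phase as in the conductor-like model of toluene.

How often such an estimate holds was counted on some computed cases of the class; for further cases it may hold less often.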